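Which bonds have to be made and broken in `F[C:7]([O:9][CH2:6][C:8]#[CH:4])=[CH2:1]>>F[C:7](=[O:9])[CH2:1][CH:4]=[C:8]=[CH2:6]`? C1-C4 forms and O9-C6 breaks: one new carbon-carbon bond, and one carbon-oxygen bond lost. The step drawn here, read from left to right, is a propargyl Claisen-type [3,3]-sigmatropic rearrangement to an allene.

What are you looking at on the left? The reactant is an ether, with O9 joining two carbon fragments. One is a vinyl fragment: C7 is double-bonded to C1, and C7 carries the fluorine atom as well as O9. The other is a propargyl fragment: C6 is a methylene carbon bonded to O9 and to C8, and C8 is triple-bonded to C4, the end of the chain.

What sits at the reacting atoms? C1 is a bare methylene end with two hydrogens. C4 carries one hydrogen, C6 carries two and C8 carries none. The fluorine atom stands directly on C7, the carbon that holds O9 and is bonded to C1. No other group sits on the chain.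

And on the right? The product is an acid fluoride with an allene at the other end of its chain. C7 keeps its fluorine atom, C7-O9 rises to a double bond, and C1-C7 drops to a single bond. C1 is now a methylene link between C7 and C4. C6-C8 rises to a double bond, and the triple bond C8-C4 becomes a double bond. So C4, C8 and C6 make up the allene, with C8 at its centre and C6 as its methylene end. C4 keeps its one hydrogen and is now bonded to C1.

Which atoms take part? Read along the chain of the reactant from C1 through C7, O9, C6 and C8 to C4. The bond that forms joins the two ends of that chain, and the bond that breaks is the middle one. At the saddle point these reacting atoms form a ring of six atoms.

Energies are electronic, at B3LYP-D3(BJ)/def2-SVP in the gas phase, counted from the minimum at the reactant end of the path; how far a bond has come means the share made of its change in Wiberg bond order between the path's two ends. The step has a barrier of 19.7 kcal/mol and a reaction energy of -38.6 kcal/mol. At the saddle point C1-C4 measures 2.31 Å (bond order 0.28) and O9-C6 measures 1.77 Å (bond order 0.54). At the saddle point the two forming and breaking bonds have come 35% of their way on the mean; its class, 206 steps computed alike, has a median of 39%, with eight of ten from 35% to 40%: this step lies at the lower edge of that span, within a point of its end. These steps split at their median reaction energy, -23.6 kcal/mol: the more downhill half has its saddle points at a median of 38%, the other half at 40%: in this class the bonds have come less far at the saddle points of the more downhill steps; this step is of the more downhill half. Its class beside two others computed alike, in the order of their median reaction energies; each gives that median and the median of how far the bonds have come at the saddle points: a 1,3-dipolar cycloaddition of a nitrile oxide to an alkyne, 158 steps: -76.0 kcal/mol, 18%; this step's class, 206 steps: -23.6 kcal/mol, 39%; a 1,3-dipolar cycloaddition of nitrous oxide to an alkene, 79 steps: +0.9 kcal/mol, 42%. A next step of this step's class has 4 points to allow for around the class's median: eight of ten or more of its steps keep within that; less far the more downhill that next step is. At the more reliable ωB97M-V/def2-TZVP the median reaction energy for the 1,3-dipolar cycloaddition of nitrous oxide to an alkene would be about -5 kcal/mol in place of +0.9 kcal/mol, so over half of the steps counted for it are downhill, not uphill.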